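Take the reaction as drawn, `C[Si:1](C)(C)[C@@H:8]1[CH:6]=[CH:9][CH:5]=[C:3]1Cl>>C[Si:1](C)(C)[C@:3]1(Cl)[CH:8]=[CH:6][CH:9]=[CH:5]1`, and begin with the groups at the reacting atoms. On the left, Si1 carries three methyl groups and is bonded to C8, and C8 also holds one hydrogen. Directly bonded to C8 stands C3, and C3 carries the chlorine. So you have a trimethylsilyl group and a chlorine on neighbouring ring carbons. What about the other ring atoms? They are C5, C6 and C9, each with one hydrogen and no other group.

The step drawn here, read from left to right, is a [1,5]-sigmatropic shift of a silyl group around a cyclopentadiene ring.

What exactly is the reactant? Walk around its five-membered ring. C8 is singly bonded to C6, C6 is double-bonded to C9, C9 is singly bonded to C5, C5 is double-bonded to C3, and C3 is bonded back to C8. The chlorine therefore sits on a doubly bonded carbon, while the silicon sits on the one ring carbon with no double bond.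

Which bonds must change? At silicon there are two: Si1-C3 forms and Si1-C8 breaks. The trimethylsilyl group thus passes from C8 to its neighbour C3, and the three methyl groups stay on silicon throughout.

And what happens to the double bonds of the ring? C8-C6 rises to a double bond. C5-C9 rises to a double bond as well. C3-C5 drops to a single bond, and C9-C6 drops to a single bond. Count them and you will find two double bonds in the ring on the left and two on the right, in new positions.

What do you have on the right, then? It is the same ring, and C3 now holds both the silicon and the chlorine. C3 has become the one ring carbon with no double bond. C8 keeps its hydrogen and now has no other group, and it is double-bonded to C6. C9 is double-bonded to C5. All four of these doubly bonded carbons carry one hydrogen each. No atom has left the molecule and none has joined it, so reactant and product are isomers.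

Energies are electronic, at B3LYP-D3(BJ)/def2-SVP in the gas phase, counted from the minimum at the reactant end of the path; how far a bond has come means the share made of its change in Wiberg bond order between the path's two ends. The barrier comes to 19.0 kcal/mol, the reaction energy to +4.0 kcal/mol. The saddle point has Si1-C3 at 2.27 Å (bond order 0.33) and Si1-C8 at 2.22 Å (bond order 0.39). The 152 steps of its class, computed alike, have a median of 51% for how far the two forming and breaking bonds have come at the saddle point, and eight of ten lie between 49% and 54%; here it is 46% on the mean: this step lies under the lower end of that span. These steps split at their median reaction energy, +1.4 kcal/mol: the half with the lower reaction energies has its saddle points at a median of 50%, the other half at 52%: in this class the bonds have come less far at the saddle points of the steps with the lower reaction energies; this step is of the half with the higher reaction energies. Three classes, computed alike and ordered by their median reaction energies, each with that median and, behind it, the median of how far the bonds have come at its saddle points: 158 steps of the kind a 1,3-dipolar cycloaddition of an azimine to an alkyne: -51.5 kcal/mol, 30%; 45 steps of the kind a 1,3-dipolar cycloaddition of an azimine to an alkene: -26.9 kcal/mol, 39%; this step's own class, 152 steps: +1.4 kcal/mol, 51%.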